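What sits on the reacting atoms? In the diene `[CH2:6]=[CH:9][C:2](=[CH2:3])CC`, C2 carries an ethyl group, while C9 bears only hydrogen and C3 and C6 are methylene ends. In the dienophile `[CH2:5]=[C:7](Cl)C=O`, C7 carries both a chlorine atom and a formyl group, and C5 is a methylene end.

Which bonds must change? The bonds C6-C7 and C3-C5 form, and a six-membered carbon ring is drawn in the product `CC[C:2]1=[CH:9][CH2:6][C@:7](Cl)(C=O)[CH2:5][CH2:3]1`. C6-C9, C2-C3 and C7-C5 each drop to a single bond, and C9-C2 rises to a double bond. At the saddle point the reacting atoms form a ring of six atoms, and its shape is endo, with the formyl group s-cis to the C7-C5 double bond.

How high would one place the barrier from the structures alone? The forecaster reasoned that the formyl group and the chlorine on C7 pull electron density out of the dienophile's double bond, which it thought should bring the barrier down. It thought that the ethyl group should make the diene somewhat more nucleophilic. The forecaster assumed that the gain from the endo arrangement and the cost of the s-cis form would roughly cancel.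

What would the step release? The forecaster argued that trading two pi bonds for two sigma bonds should release much energy. It thought that the lost conjugation of the enal and the new quaternary centre would take a small part of that away.

Energies need a convention: the level is ωB97M-V/def2-TZVP//B3LYP-D3(BJ)/def2-SVP in the gas phase and the energies are given in electronic energy, unless something else is named; a barrier is counted from the separated molecules. For this saddle point the calculation finds a barrier of 14.1 kcal/mol in electronic energy above the separated molecules at ωB97M-V/def2-TZVP//B3LYP-D3(BJ)/def2-SVP in the gas phase. The blind forecast of 13.5 kcal/mol for the barrier in electronic energy above the separated molecules at ωB97M-V/def2-TZVP//B3LYP-D3(BJ)/def2-SVP in the gas phase came out 0.6 kcal/mol too low, which counts as a hit.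

On the product side the computed value is a reaction energy of -49.5 kcal/mol in electronic energy between the separate, relaxed molecules of the two sides at ωB97M-V/def2-TZVP//B3LYP-D3(BJ)/def2-SVP in the gas phase. The blind forecast of -37.0 kcal/mol for the reaction energy in electronic energy between the separate, relaxed molecules of the two sides at ωB97M-V/def2-TZVP//B3LYP-D3(BJ)/def2-SVP in the gas phase came out 12.5 kcal/mol too high.

What do other levels make of the same geometries? Set side by side, keeping the structures of the saddle point and of the minima on both sides as B3LYP-D3(BJ)/def2-SVP gave them, the barrier in electronic energy above the separated molecules in the gas phase is 5.3 kcal/mol at B3LYP-D3(BJ)/def2-SVP, 4.9 kcal/mol at B3LYP-D3(BJ)/6-31G(d), 10.2 kcal/mol at ωB97X-D/def2-SVP and 14.1 kcal/mol at ωB97M-V/def2-TZVP. Against the geometry's own level, going from B3LYP-D3(BJ)/def2-SVP to B3LYP-D3(BJ)/6-31G(d)//B3LYP-D3(BJ)/def2-SVP, in electronic energy in the gas phase, moves the barrier, counted from the separated molecules, by 0.4 kcal/mol, which counts as about the same. With another functional, going from B3LYP-D3(BJ)/def2-SVP to ωB97X-D/def2-SVP//B3LYP-D3(BJ)/def2-SVP, in electronic energy in the gas phase, raises the barrier, counted from the separated molecules, by 4.9 kcal/mol.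

What does a surrounding medium do? For toluene, going from the gas phase to a conductor-like polarizable continuum model of toluene at B3LYP-D3(BJ)/def2-SVP, in electronic energy, moves the barrier, counted from the separated molecules, by 0.2 kcal/mol, which counts as about the same, and going from the gas phase to the SMD (solvation model based on density) continuum model of toluene at B3LYP-D3(BJ)/def2-SVP, in electronic energy, moves the barrier, counted from the separated molecules, by 0.2 kcal/mol, which counts as about the same. For acetonitrile, going from the gas phase to a conductor-like polarizable continuum model of acetonitrile at B3LYP-D3(BJ)/def2-SVP, in electronic energy, moves the barrier, counted from the separated molecules, by 0.6 kcal/mol, which counts as about the same, and going from the gas phase to the SMD (solvation model based on density) continuum model of acetonitrile at B3LYP-D3(BJ)/def2-SVP, in electronic energy, moves the barrier, counted from the separated molecules, by 0.9 kcal/mol, which counts as about the same.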